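The nitrone `C/[CH:6]=[N+:9](/C)[O-:2]` carries a methyl group on C6 and another on N9, and O2 bears the formal negative charge. The alkene `C[C:1](C)=[CH:4]C(F)(F)F` of the trifluoromethyl member has two methyl groups on C1 and the trifluoromethyl group on C4. In the alkene `CC[CH:4]=[C:1](C)C` of the ethyl member, an ethyl group stands on C4 in its place, and nothing else differs. The reaction as drawn, `C/[CH:6]=[N+:9](/C)[O-:2].C[C:1](C)=[CH:4]C(F)(F)F>>C[C@@H:6]1[N:9](C)[O:2][C@@H:4](C(F)(F)F)[C:1]1(C)C`, joins C6 to C1 and O2 to C4, and a ring of five atoms closes. C4 is one of the atoms that gains a new bond, and the varied group sits directly on it.

The forecaster reasoned that the methyl groups on C6 and N9 would leave the nitrone fairly electron-rich and that donation from it into the empty orbital of the alkene would steer the reaction. The forecaster thought that three alkyl groups on the double bond would leave the ethyl member poorly matched to the nitrone. The trifluoromethyl group should pull density out of the double bond and lower the empty orbital, improving the match. The forecaster expected penalties from the size of that group and from a polarity mismatch at C4. It expected the orbital gain to outweigh them, and it guessed a gap by which the trifluoromethyl member would have the lower barrier.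

Unless something else is named, barriers are counted from the separated molecules and given in electronic energy, in the gas phase, at ωB97M-V/def2-TZVP//B3LYP-D3(BJ)/def2-SVP. The blind forecast that the trifluoromethyl member would have the lower barrier holds: the barrier in electronic energy above the separated molecules at ωB97M-V/def2-TZVP//B3LYP-D3(BJ)/def2-SVP in the gas phase for the ethyl member, 22.2 kcal/mol, is higher than that for the trifluoromethyl member, 20.8 kcal/mol. On the margin, the blind forecast of 2.0 kcal/mol for the gap by which the trifluoromethyl member would lie below the other, both barriers taken in electronic energy above the separated molecules at ωB97M-V/def2-TZVP//B3LYP-D3(BJ)/def2-SVP in the gas phase, came out 0.6 kcal/mol too large, which counts as a hit. In the calculation, the barrier in electronic energy above the separated molecules at ωB97M-V/def2-TZVP//B3LYP-D3(BJ)/def2-SVP in the gas phase of the ethyl member lies 1.4 kcal/mol above that of the trifluoromethyl member.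

The transition states come next, and with them the bond that closes on the atom bearing the varied group, O2-C4, and then its companion C6-C1. The charges are IAO charges and the bond orders are of Wiberg's kind, in the IAO basis, at B3LYP-D3(BJ)/def2-SVP. For these two bonds and for C6, the two members are about the same in the share of its change in bond order that C6-C1 has made, the share of its change in bond order that O2-C4 has made and the charge on C6, all at the transition state. At the transition state of the ethyl member, C6-C1 and O2-C4 are about equally far along.

The remaining charges set the two members apart. At C4, the carbon bearing the varied group, the charge on C4 at the transition state of the trifluoromethyl member, -0.15 e, is more negative than that at the transition state of the ethyl member, -0.06 e. At C1, its neighbour in the former double bond, the charge on C1 at the transition state of the trifluoromethyl member, 0.00 e, is more positive than that at the transition state of the ethyl member, -0.03 e. On O2, the atom bound for C4, the charge on O2 at the transition state of the ethyl member, -0.44 e, is more negative than that at the transition state of the trifluoromethyl member, -0.41 e.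

The step ends in the rings `C[C@@H]1N(C)O[C@@H](C(F)(F)F)C1(C)C` and `CC[C@H]1ON(C)[C@H](C)C1(C)C`, and for these products the reaction energy in electronic energy between the separate, relaxed molecules of the two sides at ωB97M-V/def2-TZVP//B3LYP-D3(BJ)/def2-SVP in the gas phase for the ethyl member, -32.9 kcal/mol, is lower than that for the trifluoromethyl member, -30.0 kcal/mol. A further pair of barriers closes the comparison: the barrier in electronic energy above the separated molecules at B3LYP-D3(BJ)/def2-SVP in the gas phase for the trifluoromethyl member, 13.3 kcal/mol, is lower than that for the ethyl member, 15.8 kcal/mol.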